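To the forecaster, the structures showed a shift of a hydroxyl oxygen across a carbon-carbon bond, coupled to cleavage of that bond. The reactant `O=[C:9](O)[CH:6](O)[CH:1](O)[OH:5]` carries a carboxyl carbon C9 on C6, and C6 is joined to C1, which bears two hydroxyl groups, one of them O5. In the labelled reaction `O=[C:9](O)[CH:6](O)[CH:1](O)[OH:5]>>O/[CH:1]=[CH:6]\O.O=[C:9](O)[OH:5]`, C9-O5 forms, C6-C9 breaks and C1-O5 breaks. The products are `O/[CH:1]=[CH:6]\O` and `O=[C:9](O)[OH:5]`. The reacting atoms C1, C6, C9 and O5 close a ring of four atoms at the transition state.

The forecaster reasoned that a thermal shift through four centres should be costly, because orbital overlap in such an array was thought to be poor. It reasoned further that several features should soften the cost. The carboxyl carbon was expected to accept the incoming oxygen much as a carbonyl carbon accepts an added group, so that bonding to C9 could begin while the carbon-carbon bond loosened. The hydroxyl groups on C1 and C6 were expected to support the developing double bond, and the forecaster thought that the one remaining on C1 would help to release O5. The forecaster concluded that the loss of a carbon-oxygen bond should nevertheless keep the climb high.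

On the geometry, the forecaster pictured both breaking bonds as stretched but still present at the saddle point. It guessed that the carbon-carbon bond would be the longer of the two. With the new bond also partly made, the forecaster judged that the transition state would be central.

The calculated saddle point shows lengths of 1.53 Å for C9-O5 and 1.69 Å for C6-C9 and 2.12 Å for C1-O5 at the transition state. For reference, the starting minimum has C6-C9 at 1.52 Å at the reactant end of the path and C1-O5 at 1.39 Å. A word on terms comes next: by bond order is meant the Wiberg bond order in the IAO basis, by charge the IAO charge, at B3LYP-D3(BJ)/def2-SVP. The calculation gives a bond order of 0.68 for C6-C9 at the transition state and a bond order of 0.23 for C1-O5. In terms of progress, C1-O5 has made 77% of its change in bond order, while C6-C9 has made 27% of its change in bond order. For the new bond, C9-O5 has made 61% of its change in bond order. Over the whole ring, the three forming and breaking bonds have made 55% of their change in bond order on average. As for the course of the reaction, the path runs in one stage.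

The energies need a convention: what follows is electronic energy at ωB97M-V/def2-TZVP on geometries from B3LYP-D3(BJ)/def2-SVP in the gas phase wherever nothing else is named, with each barrier counted from the minimum at the reactant end of the path. The calculation gives a barrier of 63.3 kcal/mol in electronic energy above the minimum at the reactant end of the path at ωB97M-V/def2-TZVP//B3LYP-D3(BJ)/def2-SVP in the gas phase. Between the two ends it gives a reaction energy of 5.6 kcal/mol in electronic energy between the minima at the two ends of the path at ωB97M-V/def2-TZVP//B3LYP-D3(BJ)/def2-SVP in the gas phase.

The verdicts are taken item by item. On the height of the climb, the blind forecast of 52.0 kcal/mol for the barrier in electronic energy above the minimum at the reactant end of the path at ωB97M-V/def2-TZVP//B3LYP-D3(BJ)/def2-SVP in the gas phase came out 11.3 kcal/mol too low. On the carbon-carbon distance, the blind forecast of 2.05 Å for C6-C9 at the transition state came out 0.36 Å too long. On the carbon-oxygen distance, the forecast of 1.95 Å for C1-O5 came out 0.17 Å too short. On the place of the saddle point along the path, the blind forecast that the transition state would be central holds: the saddle point is central.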